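Question: how does the barrier for loss of dihydrogen from `N#C[C@@H]1C[C@@H]1C=O` move when the level of theory is changed while the geometries are kept?

Answer. The reactant, with labels `N#C[C@@H:5]1C[C@@H]1[CH:8]=O`, is a three-membered carbon ring with two substituents. C5 is a ring carbon that carries the cyano group and the hydrogen H5. The neighbouring ring carbon carries the aldehyde group, whose carbonyl carbon is C8 and whose hydrogen is H8. The third ring atom is a methylene carbon.

The products are `[H][H]` and `[N-]=C=[C:5]1C[C@@H]1[C:8]#[O+]`. Reading the two sides against each other, C5-H5 breaks, C8-H8 breaks, and H8-H5 forms as the new bond of the dihydrogen molecule. The fragment that remains is drawn with a negative formal charge on the nitrogen and a positive formal charge on the oxygen, and it keeps the three-membered ring. At the saddle point the reacting atoms form a ring of five atoms.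

The saddle point and the minima on both sides of it were optimised at B3LYP-D3(BJ)/def2-SVP in the gas phase; the other levels are single points on those geometries. On the convention for what comes next: unless something else is named, an energy here is an electronic energy at B3LYP-D3(BJ)/def2-SVP in the gas phase, and a barrier is counted from the minimum at the reactant end of the path.

Two things are open. How many kcal/mol does the barrier move on going to each of the other levels, and in which direction? Where does the barrier then stand at each level?

The shifts come before the barriers. The calculation gives that going from B3LYP-D3(BJ)/def2-SVP to M06-2X/def2-TZVP//B3LYP-D3(BJ)/def2-SVP, in electronic energy in the gas phase, raises the barrier, counted from the minimum at the reactant end of the path, by 7.0 kcal/mol. For the other single-point level, going from B3LYP-D3(BJ)/def2-SVP to ωB97M-V/def2-TZVP//B3LYP-D3(BJ)/def2-SVP, in electronic energy in the gas phase, raises the barrier, counted from the minimum at the reactant end of the path, by 5.5 kcal/mol.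

Now the barriers themselves, with the levels taken in the same sequence. According to the calculation, the barrier in electronic energy above the minimum at the reactant end of the path in the gas phase, always with the saddle point and the minima on both sides as optimised at B3LYP-D3(BJ)/def2-SVP, comes to 119.2 kcal/mol at B3LYP-D3(BJ)/def2-SVP, 126.2 kcal/mol at M06-2X/def2-TZVP and 124.6 kcal/mol at ωB97M-V/def2-TZVP.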